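`C[C:3]#[N+:7][O-:1].CO[C@@H](C)[CH:8]=[O:5]`

Start with the ring of five reacting atoms at the saddle point: C3, N7, O1, C8 and O5. Where do these atoms come from? Here is the step as drawn: `C[C:3]#[N+:7][O-:1].CO[C@@H](C)[CH:8]=[O:5]>>CO[C@@H](C)[C@H:8]1[O:1][N:7]=[C:3](C)[O:5]1`. As drawn, from left to right, this step is a 1,3-dipolar cycloaddition of a nitrile oxide to a carbonyl group.

What do you have on the left? The first molecule is the nitrile oxide, and its reacting atoms are the chain C3, N7, O1. C3 carries a methyl group and is joined to N7 by a triple bond. N7 bears a formal positive charge and is joined by a single bond to O1, which bears a formal negative charge. The second molecule is an aldehyde. C8 carries one hydrogen and is joined to O5 by a double bond. Its remaining neighbour is a stereocentre that carries a methoxy group, a methyl group and a hydrogen. This stereocentre lies outside the reacting atoms, and it is drawn the same on both sides of the arrow.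

Which bonds change? Take the two ends of the chain in turn. At one end, C3-O5 forms. At the other end, O1-C8 forms. In the same step, O5-C8 drops to a single bond and C3-N7 drops to a double bond.

What is new in the product, `CO[C@@H](C)[C@H:8]1[O:1][N:7]=[C:3](C)[O:5]1`? It has a new ring of five members. C8 now bears O1, O5, its hydrogen and the side chain, and it is drawn as a new stereocentre. C3 bears its methyl group and O5, and N7 and O1 carry no formal charge.

Counted from the separated molecules; in this class two molecules meet at the saddle point; all at B3LYP-D3(BJ)/def2-SVP in the gas phase, the geometries and harmonic frequencies too. The energy that vibrations keep at absolute zero, the zero-point energy, differs between starting point and saddle point: that difference is added. In electronic energy 8.1 kcal/mol, with zero-point energy 9.4 kcal/mol: this reaction's correction comes to +1.3 kcal/mol. Four in five of 47 counted reactions of the class show a correction from +0.7 kcal/mol to +1.7 kcal/mol, median +1.0 kcal/mol. Among these reactions a correction of +1.0 kcal/mol brought the electronic barrier to the one with zero-point energy, within a margin of 0.7 kcal/mol, in at least four cases in five. For this reaction the sum is 9.1 kcal/mol, the computed barrier 9.4 kcal/mol: a gap of 0.3 kcal/mol, inside the margin.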